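What is the barrier of the step `C=[C:7](/[N:2]=[N:3]/C)[CH:6]=O>>C=[C:7]=[N:2][N:3](C)[CH:6]=O`, where does it stand among the steps of its class, and what is to be allowed for on a next step of that class?

As drawn, three groups sit on C7 in the reactant: a methylene end joined by a carbon-carbon double bond, a formyl group whose carbon is C6, and the azo unit, attached through N2. Next to N2 stands N3, which carries a methyl group. By its class are meant the steps of two public data sets, computed anew, that share its pattern of bonds formed, broken and changed in order between the same elements.

The reactant is an open chain with no ring and no formal charge. It is an azo compound in which N2 and N3 share a double bond, drawn trans, and C7 is one carbon of an alkene. C6 bears one hydrogen and a double bond to oxygen, and the drawn structures keep both of these in the product. The methyl group on N3 also stays as drawn, and no hydrogen changes its place.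

C7-C6 breaks and C6-N3 forms, so the formyl group leaves C7 and ends on N3, two atoms along the chain. C7-N2 rises to a double bond. N2-N3 drops to a single bond. At the saddle point the reacting atoms C6, C7, N2 and N3 form a ring of four atoms.

New in the product is an unbroken run of two double bonds from the methylene carbon through C7 to N2. C7 now bears the methylene end and N2 alone, and N3 bears N2, the methyl group and the formyl group.

The geometries come from B3LYP-D3(BJ)/def2-SVP; the barriers, electronic energies in the gas phase, count from the minimum at the reactant end of the path. The barrier of this step: 48.9 kcal/mol at M06-2X/def2-TZVP; 49.0 kcal/mol at ωB97M-V/def2-TZVP; the move, +0.1 kcal/mol. Its class, 30 steps computed alike, has a median of -0.2 kcal/mol for that change, with eight of ten from -0.7 kcal/mol to +0.5 kcal/mol: this step lies inside that span. Between M06-2X/def2-TZVP and ωB97M-V/def2-TZVP the class's median move is small, -0.2 kcal/mol: on a next step of this class computed alike it is the allowance that counts: 0.7 kcal/mol around the barrier at M06-2X/def2-TZVP with the median added, as in eight of ten or more of these steps. On this step itself 48.9 kcal/mol with the median added gives 48.7 kcal/mol, 0.3 kcal/mol from the 49.0 kcal/mol at ωB97M-V/def2-TZVP: within that allowance; without the median added the miss is 0.1 kcal/mol; this step is one of the 30 steps counted.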